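`C[C@H:5]1[CH:4]=[C:7](F)[CH2:9][S:3]1(=O)=O`

A methyl group sits on C5, a fluorine sits on C7, and two oxygens sit on S3, all as drawn in `C[C@H:5]1[CH:4]=[C:7](F)[CH2:9][S:3]1(=O)=O>>C/[CH:5]=[CH:4]\[C:7](F)=[CH2:9].O=[S:3]=O`. As drawn, from left to right, this step is a cheletropic loss of sulfur dioxide from a 3-sulfolene to a diene.

The reactant, `C[C@H:5]1[CH:4]=[C:7](F)[CH2:9][S:3]1(=O)=O`, is a five-membered ring of four carbons and one sulfur. Read around from the sulfur, the ring runs S3, C5, C4, C7, C9 and back to S3. C5 holds the sulfur, one hydrogen and the methyl group, and it is a stereocentre as drawn. C9, on the other side of the sulfur, is a plain methylene carbon with two hydrogens. Between them lies the one double bond of the ring, joining C4 and C7: C4 holds a hydrogen and C7 holds the fluorine. The sulfur is bonded to two ring carbons and two oxygens.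

Both ring bonds to the sulfur are lost in this step: C5-S3 breaks and C9-S3 breaks. The sulfur leaves with its two oxygens as `O=S=O`, and the ring is gone. The four carbons stay joined in the same sequence. C5-C4 rises to a double bond, C7-C9 rises to a double bond, and C4-C7 drops to a single bond. The organic product is the open chain `[CH2:9]=[C:7](F)/[CH:4]=[CH:5]\C`: C5 now bears its methyl group on a double bond drawn Z, C9 is a terminal methylene carbon, and the fluorine stands on an inner carbon of the diene.

The geometries come from B3LYP-D3(BJ)/def2-SVP; the barriers, electronic energies in the gas phase, count from the reactant at its lowest located minimum. From B3LYP/def2-SVP to B3LYP-D3(BJ)/def2-SVP this step's barrier goes from 21.5 kcal/mol to 21.6 kcal/mol: by +0.1 kcal/mol. That move has a median of 0.0 kcal/mol in its class (477 steps computed alike) and runs from -1.0 kcal/mol to +1.1 kcal/mol in eight of ten: this step lies inside that span. The class's median move, 0.0 kcal/mol, is small: what counts on a next step of this class computed alike is the allowance: the barrier at B3LYP/def2-SVP with the median added came within 1.1 kcal/mol of the barrier at B3LYP-D3(BJ)/def2-SVP in eight of ten or more of these steps. On this step itself 21.5 kcal/mol with the median added gives 21.5 kcal/mol, 0.1 kcal/mol from the 21.6 kcal/mol at B3LYP-D3(BJ)/def2-SVP: within that allowance. B3LYP-D3(BJ)/def2-SVP puts this step's barrier too low: on the same geometries ωB97M-V/def2-TZVP gives 36.2 kcal/mol.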